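`CO/[CH:4]=[CH:1]/[CH:5]=[CH2:2].C[C:9](c1ccco1)=[S:8]`

A methoxy group sits on C4, one end of the diene `[CH2:2]=[CH:5]/[CH:1]=[CH:4]/OC`, whose chain of four carbons runs C4, C1, C5, C2; the other end, C2, is a methylene group. In the thioketone `C[C:9](=[S:8])c1ccco1`, C9 carries a methyl group and a furan ring and is double-bonded to S8. The reaction as drawn is `CO/[CH:4]=[CH:1]/[CH:5]=[CH2:2].C[C:9](c1ccco1)=[S:8]>>CO[C@@H:4]1[CH:1]=[CH:5][CH2:2][C@:9](C)(c2ccco2)[S:8]1`. The step drawn here, read from left to right, is a hetero-Diels-Alder reaction of a diene with a thiocarbonyl compound.

The product `CO[C@@H:4]1[CH:1]=[CH:5][CH2:2][C@:9](C)(c2ccco2)[S:8]1` is a six-membered ring holding one sulfur atom and one carbon-carbon double bond. Two new bonds join the two molecules. C2-C9 forms between the methylene end of the diene and the thiocarbonyl carbon, and C4-S8 forms between the methoxy-bearing carbon and sulfur. The ring runs from S8 through C4, C1, C5, C2 and C9 back to S8. Inside the former diene, C1-C4 drops to a single bond, C2-C5 drops to a single bond, and C5-C1 rises to a double bond. C9-S8 drops to a single bond. No pair of bonded atoms is parted outright. Sulfur stands between the two stereocentres drawn in the product: C4, with its methoxy group and one hydrogen, and C9, with its methyl group and furan ring.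

Reaction energies are differences between the separate, relaxed molecules of the two sides; both levels are run on one set of geometries, from B3LYP-D3(BJ)/def2-SVP; all energies are electronic energies in the gas phase. This step's reaction energy is -15.1 kcal/mol at B3LYP/def2-SVP and -26.5 kcal/mol at B3LYP-D3(BJ)/def2-SVP: the reaction energy shifts by -11.4 kcal/mol. Over 160 counted steps of this class, shifts run from -14.2 kcal/mol to -7.9 kcal/mol in eight cases of ten, with a median of -11.5 kcal/mol; among those counted, this step lies inside that span. As to a further step of the class, the class's rule gives that step's reaction energy at B3LYP-D3(BJ)/def2-SVP as the one at B3LYP/def2-SVP less 11.5 kcal/mol, allowing 3.6 kcal/mol (how far that span reaches from its median); the margin tells how well the one level can stand in for the other in this class, not how accurate either is. On this step: -15.1 kcal/mol less 11.5 kcal/mol gives -26.6 kcal/mol, where B3LYP-D3(BJ)/def2-SVP gives -26.5 kcal/mol; the two values lie 0.1 kcal/mol apart, inside the margin; if the 11.5 kcal/mol is left out, the gap comes to 11.4 kcal/mol.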